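Student: Which bonds have to be made and broken in this reaction, `CC[C:3](=[O:1])/[C:9](OC(=O)OC)=[C:6](/C)[O:5][SiH3:7]>>CC/[C:3]([O:1][SiH3:7])=[C:9](\OC(=O)OC)[C:6](C)=[O:5]`, and what does its barrier come to?

Tutor: The bond to be made is O1-Si7, and the bond to be broken is O5-Si7. The step drawn here, read from left to right, is a 1,5-shift of a silyl group between the two oxygens of a silyl enol ether of a 1,3-dicarbonyl compound.

Start with the reactant and read along its chain of heavy atoms. An ethyl group stands on C3, and C3 carries O1 as a doubly bonded ketone oxygen. A single bond joins C3 to C9. C9 bears the oxygen of a methyl carbonate group and is doubly bonded to C6. C6 bears a methyl group and O5. O5 is singly bonded to C6 and carries the silyl group: the silicon atom Si7 with its three hydrogens. As drawn, C3 and O5 stand on the same side of the C9-C6 double bond.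

Now count the changes. One bond forms, O1-Si7, and one bond breaks, O5-Si7. Si7 keeps its three hydrogens. Four further bonds change order, and the drawn structures show each change: C3-C9 rises to a double bond, C6-O5 rises to a double bond, O1-C3 drops to a single bond, and C9-C6 drops to a single bond. The ethyl group, the methyl group on C6 and the methyl carbonate group stay on the atoms that bear them in the reactant.

What is new in the product is a silyl ether oxygen on C3 and a ketone on C6, and as drawn O1 and C6 stand on the same side of the new C3-C9 double bond.

In this class one molecule passes through the saddle point; level, geometries and harmonic frequencies: B3LYP-D3(BJ)/def2-SVP; an ideal gas, 298.15 K, 1 atm; barriers count from the reactant at its lowest located minimum. A Gibbs free energy of activation adds to the electronic barrier the changes in zero-point energy, thermal enthalpy and, times minus the temperature, entropy. The barrier goes from 5.3 kcal/mol in electronic energy to 5.8 kcal/mol in free energy: by +0.5 kcal/mol. By itself the entropy term is +0.9 kcal/mol: on one molecule's way to the saddle point, translation and nearly all rotation stay as they were. Four in five of 106 counted reactions of the class show a correction from +0.4 kcal/mol to +2.2 kcal/mol, median +1.2 kcal/mol; here it lies inside that range. Among these reactions a correction of +1.2 kcal/mol brought the electronic barrier to the one in free energy, within a margin of 1.0 kcal/mol, in at least four cases in five. 5.3 kcal/mol plus 1.2 kcal/mol makes 6.5 kcal/mol; computed: 5.8 kcal/mol; the gap, 0.7 kcal/mol, lies inside the margin.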